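Student: Where along its path does the reaction `C/[C:7](=N/N)[O:9][CH:6]=[CH2:3]>>C/[C:7](=N/N)[CH2:3][CH:6]=[O:9]` reach its highest point, and what do the bonds at C7 look like on the way there?

Tutor: Let us begin with what the drawing shows. In the reactant `C/[C:7](=N/N)[O:9][CH:6]=[CH2:3]` the atom C7 carries a methyl group, a double bond to a nitrogen that bears an amino group, and the oxygen O9. O9 is joined on its other side to C6, and C6 is doubly bonded to the terminal methylene carbon C3. In the product `C/[C:7](=N/N)[CH2:3][CH:6]=[O:9]` C7 keeps its methyl group and its double bond to nitrogen. C7-O9 breaks and C7-C3 forms. C6-O9 rises to a double bond, and C6-C3 drops to a single bond, so an aldehyde stands at the end of the chain. At the transition state the reacting atoms C7, O9, C6 and C3 form a ring of four atoms.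

A forecaster who saw only these structures thought about the cost. The forecaster reasoned that a shift through a four-centre arrangement should be demanding. It reasoned that the nitrogen lone pair could support C7 as the carbon-oxygen bond loosens, and that the oxygen could take up negative charge. The forecaster argued that this charge separation should bring the barrier under that of an all-carbon shift, and it thought that the process would remain a costly one. Because the charge separation was thought to make the passage tolerable, the forecaster expected C7-O9 to stretch while C7-C3 was still long. The forecaster pictured both changes as one continuous motion over a single saddle, so that no intermediate should appear. It judged that both bonds would be about midway in their change at the saddle, which should place it near the middle of the path.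

Now to the path itself. Two conventions are needed: the level is B3LYP-D3(BJ)/def2-SVP in the gas phase and the energies are given in electronic energy, unless something else is named; a barrier is counted from the minimum at the reactant end of the path, and charges are IAO charges and bond orders are Wiberg bond orders in the IAO basis.

Look at where C7 stands between O9 and C3 near the reactant end: at 1% of the stretch of the path in which the bonds change the electronic energy at B3LYP-D3(BJ)/def2-SVP in the gas phase is 14.5 kcal/mol above the minimum at the reactant end of the path, with C7-C3 at 2.55 Å (bond order 0.01), C7-O9 at 1.54 Å (0.85).

The next thing to ask is how high the climb is. At the top the calculation finds a barrier of 54.9 kcal/mol in electronic energy above the minimum at the reactant end of the path at B3LYP-D3(BJ)/def2-SVP in the gas phase. A single-point energy on the same geometry yields a barrier of 58.5 kcal/mol in electronic energy above the minimum at the reactant end of the path at ωB97M-V/def2-TZVP//B3LYP-D3(BJ)/def2-SVP in the gas phase. On the height, the blind forecast of 40.0 kcal/mol for the barrier in electronic energy above the minimum at the reactant end of the path at B3LYP-D3(BJ)/def2-SVP in the gas phase lies 14.9 kcal/mol under the calculated value.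

Where does that top lie? The blind forecast that the transition state would be central holds: judged by how far the bond changes have come, the transition state is central.

Beyond the top, look again at the two bonds of C7: at 76% of the stretch of the path in which the bonds change the electronic energy at B3LYP-D3(BJ)/def2-SVP in the gas phase is 40.4 kcal/mol above the minimum at the reactant end of the path, with C7-C3 at 2.03 Å (bond order 0.68), C7-O9 at 2.21 Å (0.10).

As for the sequence of the two bond changes, the blind forecast that C7-O9 would change before C7-C3 along the path holds: along the path C7-O9 changes before C7-C3.

What remains is the shape of the profile: the forecast that the path would run in one stage holds: the path has a single stage.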